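`F[C:4]1=[CH:1][C@H:8]([B:5]2OCCO2)[CH:2]=[CH:9]1`

Look at the ring carbons of this molecule and ask what each one carries. C8 carries one hydrogen and a boron atom, B5, and that boron sits in its own ring of two oxygens and two carbons. C8 has two ring neighbours, C1 and C2, each with one hydrogen. Fluorine stands on C4, which is bonded to C1 and to C9. So the fluorine sits one atom away from C1 and C9, and the boron sits on the carbon between C1 and C2.

Here is the reaction as drawn, with labels on the reacting atoms: `F[C:4]1=[CH:1][C@H:8]([B:5]2OCCO2)[CH:2]=[CH:9]1>>F[C:4]1=[CH:9][C@@H:2]([B:5]2OCCO2)[CH:8]=[CH:1]1`. What has to change? Compare the two sides and you see that B5-C8 breaks and B5-C2 forms. In the ring, C8-C1 rises to a double bond and C9-C4 rises to a double bond, while C2-C9 drops to a single bond and C4-C1 drops to a single bond.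

As drawn, from left to right, this step is a [1,5]-sigmatropic shift of a boryl group around a cyclopentadiene ring. The two sides of this step are mirror images of one molecule, which a drawing without stereo marks does not show: the step is degenerate.

Where do the structures come from? The saddle point and the minima on both sides were optimised at B3LYP-D3(BJ)/def2-SVP in the gas phase, and every other level you meet here is a single point on those structures. Two questions are open. How high is the barrier for B5 to pass from C8 to C2, and how far does that number differ from level to level?

You need one convention now: energies are given in electronic energy at B3LYP-D3(BJ)/def2-SVP in the gas phase and a barrier is counted from the reactant at its lowest located minimum, unless something else is named. The geometry's own level gives a barrier of 14.2 kcal/mol in electronic energy above the reactant at its lowest located minimum at B3LYP-D3(BJ)/def2-SVP in the gas phase. The first single point carries a barrier of 14.6 kcal/mol in electronic energy above the reactant at its lowest located minimum at B3LYP/def2-SVP//B3LYP-D3(BJ)/def2-SVP in the gas phase. Change the basis set and you read a barrier of 15.2 kcal/mol in electronic energy above the reactant at its lowest located minimum at B3LYP/6-31G(d)//B3LYP-D3(BJ)/def2-SVP in the gas phase. The next name on your list brings a barrier of 11.0 kcal/mol in electronic energy above the reactant at its lowest located minimum at PBE0-D3(BJ)/def2-SVP//B3LYP-D3(BJ)/def2-SVP in the gas phase. The final single point comes to a barrier of 15.3 kcal/mol in electronic energy above the reactant at its lowest located minimum at ωB97X-D/6-311+G(d,p)//B3LYP-D3(BJ)/def2-SVP in the gas phase.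

Now the reaction energies. The geometry's own level gives a reaction energy of 0.0 kcal/mol in electronic energy between the reactant and the product, each at its lowest located minimum at B3LYP-D3(BJ)/def2-SVP in the gas phase. The single points, in the same order, carry a reaction energy of 0.0 kcal/mol in electronic energy between the reactant and the product, each at its lowest located minimum at B3LYP/def2-SVP//B3LYP-D3(BJ)/def2-SVP in the gas phase, then a reaction energy of 0.0 kcal/mol in electronic energy between the reactant and the product, each at its lowest located minimum at B3LYP/6-31G(d)//B3LYP-D3(BJ)/def2-SVP in the gas phase. Next you have a reaction energy of 0.0 kcal/mol in electronic energy between the reactant and the product, each at its lowest located minimum at PBE0-D3(BJ)/def2-SVP//B3LYP-D3(BJ)/def2-SVP in the gas phase, then a reaction energy of 0.0 kcal/mol in electronic energy between the reactant and the product, each at its lowest located minimum at ωB97X-D/6-311+G(d,p)//B3LYP-D3(BJ)/def2-SVP in the gas phase.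

What does each level do to the barrier, set against the geometry's own level? Take them in the same order. Going from B3LYP-D3(BJ)/def2-SVP to B3LYP/def2-SVP//B3LYP-D3(BJ)/def2-SVP, in electronic energy in the gas phase, moves the barrier, counted from the reactant at its lowest located minimum, by 0.4 kcal/mol: the two values count as about the same. Then the other basis set: going from B3LYP-D3(BJ)/def2-SVP to B3LYP/6-31G(d)//B3LYP-D3(BJ)/def2-SVP, in electronic energy in the gas phase, moves the barrier, counted from the reactant at its lowest located minimum, by 1.0 kcal/mol: the two values count as about the same (this shift includes the effect of dropping the dispersion correction). On to the next name: going from B3LYP-D3(BJ)/def2-SVP to PBE0-D3(BJ)/def2-SVP//B3LYP-D3(BJ)/def2-SVP, in electronic energy in the gas phase, lowers the barrier, counted from the reactant at its lowest located minimum, by 3.2 kcal/mol. And for the final one, going from B3LYP-D3(BJ)/def2-SVP to ωB97X-D/6-311+G(d,p)//B3LYP-D3(BJ)/def2-SVP, in electronic energy in the gas phase, raises the barrier, counted from the reactant at its lowest located minimum, by 1.1 kcal/mol.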